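`[H]/N=C\[NH:8][O:6][CH2:1]O`

With C1-N8 to be made and C1-O6 to be broken in `[H]/N=C\[NH:8][O:6][CH2:1]O>>[H]/N=C\[N@@H+:8]([O-:6])[CH2:1]O`, how high is the barrier of this step in two kinds of calculation, where does it stand among its class, and what is to be allowed for on a next step? The bonds that change in this step: a carbon-nitrogen bond forms and a carbon-oxygen bond breaks; the members of its class, steps that start from one molecule, drawn from two public data sets and recomputed here, share this pattern. In the steps of one class the same bonds change and the same ones share an atom; the members have at most 10 non-hydrogen atoms. The reactant is an open chain with no ring. Its heavy atoms run from a terminal imine nitrogen, which bears one hydrogen, through a double bond to a carbon with one hydrogen, and on to N8, O6, C1 and a terminal hydroxyl oxygen. N8 carries one hydrogen and has single bonds to the imine carbon and to O6. O6 has two neighbours, N8 and C1, and no hydrogen. C1 is a methylene carbon bonded to O6 and to the hydroxyl oxygen. No atom of the reactant carries a formal charge. C1 is the atom common to both changing bonds, and its partner changes from O6 to N8. In the product the new C1-N8 bond gives N8 four different neighbours, drawn as a stereocentre, and a formal positive charge, while O6, bonded to N8 alone, bears a formal negative charge. On geometries from B3LYP-D3(BJ)/def2-SVP throughout: electronic energies in the gas phase, with barriers from the minimum at the reactant end of the path. The barrier of this step: 71.3 kcal/mol at M06-2X/def2-TZVP; 68.7 kcal/mol at ωB97M-V/def2-TZVP; the move, -2.6 kcal/mol. For that change the class's median is -2.3 kcal/mol over 120 steps computed alike; eight of ten lie between -3.1 kcal/mol and -0.2 kcal/mol; this step lies inside that span. For a next step computed alike expect the barrier at ωB97M-V/def2-TZVP within 2.1 kcal/mol of its barrier at M06-2X/def2-TZVP plus the class's median: the sum lay that near in eight of ten or more of the steps counted. This step's own barriers, 71.3 kcal/mol at M06-2X/def2-TZVP and 68.7 kcal/mol at ωB97M-V/def2-TZVP, differ by 2.6 kcal/mol; with the median added the sum reads 69.0 kcal/mol and misses by 0.3 kcal/mol: within the allowance. This step is itself among the 120 steps counted.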